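In `C[S@@:3](=O)c1cc(F)cc(F)c1.C[C:5](=[O:2])[O:4][OH:8]>>C[S@@:3](=O)(c1cc(F)cc(F)c1)=[O:8].C[C:5]([OH:2])=[O:4]`, S3-O8 and H8-O2 have to be made and O8-H8 and O8-O4 have to be broken: what is the barrier of this step, and what margin belongs on the barrier of a further step of its class?

As drawn, from left to right, this step is an oxidation of a sulfoxide to a sulfone by a peracid. The barrier is computed for the neutral sulfoxide and the neutral peracid in the gas phase, so it gives no rate, and this step alone does not show how a sulfoxide compares with its sulfide.

The sulfoxide `C[S@@:3](=O)c1cc(F)cc(F)c1` carries three groups at S3: a methyl group, an oxygen drawn with a double bond, and a benzene ring. That ring bears two fluorine atoms, each meta to the carbon joined to S3. The peracid `C[C:5](=[O:2])[O:4][OH:8]` is a chain: a methyl group on C5, a double bond from C5 to O2, a single bond from C5 to O4, then O4 joined to O8, and O8 capped by the former H8. O8 holds two bonds as drawn, one to O4 and one to H8. O8-O4 breaks, O8-H8 breaks, and S3-O8 forms. H8 gains a new partner in O2 through the new bond H8-O2. At C5 the two oxygens trade roles: C5-O2 drops to a single bond and O4-C5 rises to a double bond. The sulfone `C[S:3](=O)(=[O:8])c1cc(F)cc(F)c1` has O8 as a new oxygen at S3, which now bears two oxygens beside the methyl group and the ring. The acetic acid `C[C:5](=[O:4])[OH:2]` has O4 as its carbonyl oxygen on C5 and O2 as its hydroxyl oxygen, bearing H8.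

In this class two molecules meet at the saddle point; level, geometries and harmonic frequencies: B3LYP-D3(BJ)/def2-SVP; ideal gases, 298.15 K, 1 atm each; barriers count from the separated molecules. A Gibbs free energy of activation adds to the electronic barrier the changes in zero-point energy, thermal enthalpy and, times minus the temperature, entropy. For this step the calculation gives 7.0 kcal/mol in electronic energy and 17.5 kcal/mol in free energy: its correction is +10.5 kcal/mol. The entropy term alone comes to +10.6 kcal/mol: at the saddle point two molecules move as one unit, and free motion has turned into vibration. Counted over 53 of the class's steps, the correction has a median of +11.0 kcal/mol; the middle four fifths reach from +10.4 kcal/mol to +11.7 kcal/mol; the step told here lies inside that range. On a further step of the class add 11.0 kcal/mol to the electronic barrier and keep a margin of 0.7 kcal/mol: that held in at least four of five counted steps. The rule's answer for this step is 18.0 kcal/mol, the calculated barrier 17.5 kcal/mol; they part by 0.5 kcal/mol: inside the margin.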